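Look at the starting ether before you think about any energy: `C=C[C@H:1]([O:3][CH:7]=[CH2:8])[CH:6]=[CH2:2]`. What sits on the reacting atoms? C1 is bonded to the oxygen O3, to the alkene carbon C6, and to a further vinyl group that takes no part in the bond changes. O3 carries a vinyl unit of its own, C7 and C8. Count the atoms O3, C7, C8, C2, C6 and C1 and you have a ring of six at the transition state. Written out, one of the reactions is `C=C[C@H:1]([O:3][CH:7]=[CH2:8])[CH:6]=[CH2:2]>>C=C/[CH:1]=[CH:6]\[CH2:2][CH2:8][CH:7]=[O:3]`.

Which bonds must change? C8-C2 forms and O3-C1 breaks. C2-C6 and C7-C8 drop from double to single bonds, C7 ends up as the aldehyde carbon, doubly bonded to O3, and the double bond drawn between C1 and C6 in the product stands next to the spectator vinyl group. All four paths share this list of bonds. What tells them apart is the shape of the six-atom ring, chair or boat, and the alkene that comes out, `C=C/C=C\CCC=O` or `C=C/C=C/CCC=O`. That gives the four names: chair Z-alkene, chair E-alkene, boat E-alkene, boat Z-alkene.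

What would you guess from the drawings alone? A forecaster who saw only the structures expected both chairs to lie below both boats. The forecaster reasoned that the chair keeps the two developing pi systems staggered, and that the boat would force eclipsing on them. Within the chairs it expected a pseudoequatorial vinyl group on the way to the E product, one that could pick up conjugation with the new double bond. The Z product would need a pseudoaxial vinyl group twisted out of conjugation, and the forecaster therefore expected chair Z above chair E. In the boats the forecaster mistakenly thought that the relation would invert, that the pseudoequatorial vinyl group would now give the Z alkene, when in fact it gives the E alkene in a boat just as in a chair. On that mistaken premise, boat E should be the costliest arrangement of all.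

Now follow the paths to their transition states, geometry to begin with. For the bond that is being made, the calculation gives, in rising order of the length of C8-C2 at the transition state: the chair Z-alkene path, 2.50 Å; the chair E-alkene path, 2.54 Å; the boat Z-alkene path, 2.58 Å, and the boat E-alkene path, 2.61 Å, about the same. For the bond that is being given up, it gives, in rising order of the length of O3-C1 at the transition state: the chair E-alkene path, 1.95 Å, and the chair Z-alkene path, 1.96 Å, about the same; the boat E-alkene path, 2.01 Å, and the boat Z-alkene path, 2.02 Å, about the same.

How far have the two bonds come? A word on the measure: the bond orders are of Wiberg's kind, in the IAO basis, at B3LYP-D3(BJ)/def2-SVP. In the chairs, O3-C1 is further along than C8-C2 at the chair Z-alkene transition state, and at the chair E-alkene transition state, C8-C2 is less advanced than O3-C1. In the boats, at the boat E-alkene transition state, C8-C2 is less advanced than O3-C1, and at the boat Z-alkene transition state, O3-C1 is further along than C8-C2. As a single figure for the evenness of the changes, this level gives, in rising order of the synchronicity at the transition state: the boat E-alkene path, 0.50, and the boat Z-alkene path, 0.52, about the same; the chair E-alkene path, 0.58, and the chair Z-alkene path, 0.60, about the same. On where each saddle point stands along its path, the chair Z-alkene transition state is central, while the chair E-alkene transition state is early. By the same measure, the boat E-alkene transition state is central and the boat Z-alkene transition state is central.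

Now you need energies, and a convention for them: the level is M06-2X/def2-TZVP//B3LYP-D3(BJ)/def2-SVP in the gas phase and the energies are given in electronic energy, unless something else is named; a barrier is counted from the reactant at its lowest located minimum. On the sequence of the four barriers: the forecast that the barriers would rise in the order the chair E-alkene path, the chair Z-alkene path, the boat Z-alkene path and the boat E-alkene path does not hold: in rising order of the barrier: the chair E-alkene path, 30.5 kcal/mol; the chair Z-alkene path, 32.2 kcal/mol; the boat E-alkene path, 34.8 kcal/mol; the boat Z-alkene path, 36.6 kcal/mol. Across the set the calculation gives a range of 6.1 kcal/mol between the lowest and the highest value of the barrier in the series.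

Which path does the molecule take? At this level, the chair E-alkene path is favoured over the chair Z-alkene path, of the paths computed, and the barrier of the chair E-alkene path lies 1.7 kcal/mol below that of the chair Z-alkene path. Holding the alkene and changing the ring shape, the calculation finds that the barrier of the chair E-alkene path lies 4.3 kcal/mol below that of the boat E-alkene path.

What do the four reactions release? At this level, in rising order of the reaction energy between the separate, relaxed molecules of the two sides at M06-2X/def2-TZVP: the boat E-alkene path, -20.6 kcal/mol, and the chair E-alkene path, -20.6 kcal/mol, about the same; the boat Z-alkene path, -19.3 kcal/mol, and the chair Z-alkene path, -19.3 kcal/mol, about the same.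

Does the reaction energy go along with the barrier here?

Among the four paths, in three of the four pairs that differ in both, the lower barrier at M06-2X/def2-TZVP goes with the lower reaction energy between the separate, relaxed molecules of the two sides, in the other one with the higher; in two further pairs the barrier differs though the reaction energy does not.

Now the length of the breaking bond.

Among the four paths, in every pair that differs in both, the lower barrier goes with the shorter O3-C1 distance at the transition state; in two further pairs the barrier differs though that distance does not.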